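The question: in `CO[C:5]1=[N:9][C@@H:1](Br)[CH2:6]1>>CO[C:5](/[N:9]=[CH:1]\Br)=[CH2:6]`, which bonds change, and how high is the barrier of the step?

The answer starts from the groups on the reactant. C5 carries a methoxy group through its oxygen; it is doubly bonded to N9 and singly bonded to C6. C1 carries a bromine and a hydrogen and is singly bonded to N9 and to C6. C6 is a methylene carbon with two hydrogens and no other substituent. N9 carries no substituent of its own, and its two neighbours are C5 and C1. These four atoms close a four-membered ring with one double bond, C5-N9. C5 and C1 are both bonded to N9 and to C6, so each substituted carbon has the nitrogen and the methylene carbon as its ring neighbours.

The product holds the same atoms and has no ring. It is an open chain running C6, C5, N9, C1, with the methoxy group still on C5 and the bromine and hydrogen still on C1. The two structures are isomers, so nothing enters or leaves. The link missing from the product is the one between C6 and C1, and so C6-C1 breaks. That makes the methylene carbon and the bromine-bearing carbon the two ends of the chain. Each end now needs a further bond to its remaining heavy neighbour. C6-C5 rises to a double bond. N9-C1 rises to a double bond. C5 and N9 cannot keep their double bond while those two form, so C5-N9 drops to a single bond. One bond breaks, no new pair of atoms is joined, and the other three bonds change only in order. C1 is a stereocentre in the reactant; in the product it is a doubly bonded carbon with bromine and hydrogen.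

No structure was relaxed in a solvent: each number there rests on single points at the gas-phase geometries and is set against the gas phase; energies are electronic, at B3LYP-D3(BJ)/def2-SVP, the barrier counted from the minimum at the reactant end of the path; 0.5 kcal/mol or less counts as about the same. The calculation gives a barrier of 42.4 kcal/mol in the gas phase. Acetonitrile raises the barrier by 1.7 kcal/mol in the conductor-like model and raises it by 2.8 kcal/mol in SMD. Toluene raises the barrier by 0.9 kcal/mol in the conductor-like model and raises it by 1.7 kcal/mol in SMD. Of the two solvents in the conductor-like model, acetonitrile gives the higher barrier, by 0.8 kcal/mol. The charges are IAO charges. The labelled atoms are C1, the carbon with bromine, C5, the carbon with the methoxy group, C6, the methylene carbon, and N9, the nitrogen; C6-C1 breaks, C6-C5 and N9-C1 rise to double bonds, and C5-N9 drops to a single bond. Signs aside, the labelled atoms bear about as much charge at the transition state as at the reactant end of the path. In every 100 steps computed alike whose labelled atoms bear about as much charge, signs aside, at the transition state, acetonitrile in the conductor-like model lowers the barrier in 51, raises it in 16 and leaves it about the same in 33: this step belongs to the 16 with the higher barrier; in SMD acetonitrile raises this step's barrier.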